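The exam question: for the reaction `CC[N:3]=[N+:1]=[N-:5].Clc1cccc([C:8]#[CH:4])c1>>CC[n:3]1[n:1][n:5][c:8](-c2cccc(Cl)c2)[cH:4]1`, which bonds form, where does the transition state lie, and how high is the barrier?

At the reactant end of the path, the bonding is that of the left-hand side. The azide is a chain of three nitrogens. N3 bears the ethyl group, N1 stands in the middle with the formal positive charge, and N5 stands at the open end of the chain with the formal negative charge. The alkyne has the triple bond C4-C8. C4 bears a hydrogen, and C8 bears the chlorophenyl ring, whose chlorine stands meta to the alkyne.

On the right-hand side, N3 is bonded to C4 and N5 is bonded to C8, so two bonds form: N3-C4 and N5-C8. The ethyl-bearing nitrogen is therefore joined to the hydrogen-bearing carbon, and the open end of the azide is joined to the carbon with the chlorophenyl ring. The drawn product has a ring of five atoms, three nitrogens and two carbons, taken in the sequence N3, N1, N5, C8, C4. N3-N1, N1-N5 and C4-C8 are ring bonds in that structure, and the formal charges of the azide are gone from the drawing.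

The step drawn here, read from left to right, is a 1,3-dipolar cycloaddition of an azide to an alkyne. The path has a single stage. For the numbers that come next, the bond orders are of Wiberg's kind, in the IAO basis. Unless the sentence names something else, read every energy as electronic energy at B3LYP-D3(BJ)/def2-SVP in the gas phase and every barrier as measured from the complex of the two partners.

Where does the transition state lie? 29% of the stretch of the path in which the bonds change lies before the transition state. How far have N3-C4 and N5-C8 come there in bond order? The two forming bonds have made 22% of their change in bond order at the transition state, on average: by that measure (under 40% early, over 60% late) it is early; where it lies on the way, in per cent of the stretch, is another measure.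

How high is the barrier? The calculation gives a barrier of 19.8 kcal/mol at B3LYP-D3(BJ)/def2-SVP in the gas phase, in electronic energy, above the complex of the two partners. Beside it stands a barrier of 23.6 kcal/mol at ωB97M-V/def2-TZVP//B3LYP-D3(BJ)/def2-SVP in the gas phase, in electronic energy, above the complex of the two partners.

On the path itself, the pairs to read are N3 with C4 and N5 with C8. 29% of the way along the stretch of the path in which the bonds change, the electronic energy at B3LYP-D3(BJ)/def2-SVP in the gas phase lies 19.8 kcal/mol above the complex of the two partners; N3-C4 measures 2.13 Å (bond order 0.30), N5-C8 measures 2.29 Å (0.26).

The same two pairs, N3 with C4 and N5 with C8, are the ones to read again at a second point of the path. 74% of the way along that stretch, the energy lies at -19.8 kcal/mol; N3-C4 measures 1.61 Å (bond order 0.97), N5-C8 measures 1.76 Å (0.90). At 74% of that stretch the path is not yet at its end: the energy there lies 51.3 kcal/mol above the minimum at the product end of the path. The step has a -71.1 kcal/mol reaction energy at B3LYP-D3(BJ)/def2-SVP in the gas phase, in electronic energy, between the minima at the two ends of the path.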